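Let us put on the board what the forecaster could see, and what not. It could see the two drawn structures, `C[C:6]1=[CH:2][C:5]2(N)C[N:1]12` and `C[C:6]1=[N:1]C[C:5](N)=[CH:2]1`, the bonds that change, the level and the medium. It saw no energy, no length, no bond order.

What do the drawings alone tell us? In the starting molecule a three-membered ring and a four-membered ring share the bond C5-N1. C5 carries the amino group and C6 carries the methyl group. C5-N1 breaks, and no new bond is made in exchange. What remains is a single five-membered ring. In it C6-N1 rises to a double bond, C6-C2 drops to a single bond, and C5-C2 rises to a double bond.

From there the forecaster reasoned as follows. It thought that opening two fused small rings into one comfortable unsaturated ring should release a great deal of energy. The forecaster argued that the amino group could support positive character on the carbon that is being left, and that the nitrogen could take up the electrons it keeps. With that help, a moderate barrier was expected. The forecaster concluded that so energy-releasing a step should have a transition state like the starting material, with the breaking bond expected to be only partly stretched and the double bonds expected to have scarcely begun to shift.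

Now we go through the calculation, geometry before energy. We start with the bond that opens, which shows a C5-N1 distance of 1.53 Å at the reactant end of the path and a C5-N1 distance of 1.87 Å at the transition state. On that length, the forecast of 2.05 Å for C5-N1 is 0.18 Å longer than the calculated value.

How far along is the reorganisation at the saddle point? A word on definitions before we answer: the charges are IAO charges and the bond orders are of Wiberg's kind, in the IAO basis, at B3LYP-D3(BJ)/def2-SVP. The optimised saddle point has a C5-N1 bond order of 0.52 at the transition state, and C5-N1 has made 44% of its change in bond order. Around the ring we find a C5-C2 bond order of 0.98, a C6-C2 bond order of 1.71 and a C6-N1 bond order of 1.10. As for the course of the path, along the path the bonds change in one stage. The blind forecast that the transition state would be early does not hold: this is a central transition state.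

That leaves the energies, and we fix the convention: barriers are counted from the minimum at the reactant end of the path; unless something else is named they are given in electronic energy, in the gas phase, at ωB97M-V/def2-TZVP//B3LYP-D3(BJ)/def2-SVP. For the step from end to end the computed result is a -56.5 kcal/mol reaction energy in electronic energy between the minima at the two ends of the path at ωB97M-V/def2-TZVP//B3LYP-D3(BJ)/def2-SVP in the gas phase. How high is the climb to the saddle point? In the calculation, on the geometries optimised at B3LYP-D3(BJ)/def2-SVP, the saddle point's and those of the minima on both sides, the barrier in electronic energy above the minimum at the reactant end of the path in the gas phase comes to 5.4 kcal/mol at B3LYP-D3(BJ)/def2-SVP, 9.0 kcal/mol at M06-2X/def2-TZVP and 7.7 kcal/mol at ωB97M-V/def2-TZVP. Set against this, the blind forecast of 20.0 kcal/mol for the barrier in electronic energy above the minimum at the reactant end of the path at ωB97M-V/def2-TZVP//B3LYP-D3(BJ)/def2-SVP in the gas phase lies 12.3 kcal/mol over the calculated value.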